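Student: When these two molecules meet, which one gives electrons, and how do I think the step through?

Tutor: Begin with the frontier orbitals of the two molecules. Partner A is `C[C:4]#[N+:5][N-:7]c1ccccc1`, which bears C4, N5 and N7, and partner B is `[CH:2]#[C:3]CC`, which bears C2 and C3. The calculation places the HOMO of partner A at -5.4 eV at B3LYP-D3(BJ)/def2-SVP and the LUMO of partner A at -1.0 eV at B3LYP-D3(BJ)/def2-SVP. Partner B has the HOMO of partner B at -7.3 eV at B3LYP-D3(BJ)/def2-SVP and the LUMO of partner B at 1.0 eV at B3LYP-D3(BJ)/def2-SVP. Two gaps can be formed from these levels, one for each direction of electron flow. Which of them is the narrower? The gap from the HOMO of partner A to the LUMO of partner B at B3LYP-D3(BJ)/def2-SVP, 6.4 eV, and the gap from the HOMO of partner B to the LUMO of partner A at B3LYP-D3(BJ)/def2-SVP, 6.3 eV, are about the same.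

Now the structures. The step as drawn is `C[C:4]#[N+:5][N-:7]c1ccccc1.CC[C:3]#[CH:2]>>CC[c:3]1[c:4](C)[n:5][n:7](-c2ccccc2)[cH:2]1`. The step drawn here, read from left to right, is a 1,3-dipolar cycloaddition of a nitrile imine to an alkyne. Partner A carries a methyl group on C4 and a phenyl group on N7, with N5 between them. Partner B carries an ethyl group on C3, and C2 holds a hydrogen. Two bonds form, C4-C3 and N7-C2. The product has a five-membered ring holding two nitrogen atoms. Both C4-N5 and C3-C2 are triple bonds on the left and ring bonds on the right.

The bond orders are of Wiberg's kind, in the IAO basis and the charges are IAO charges. With those measures in hand, several questions stand open. How far apart are the reacting atoms at the transition state? Has one new bond come further than the other? What is left of the two triple bonds by then? Which partner hands charge to the other? How high is the barrier, and where does the step end?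

The saddle point shows 2.33 Å for C4-C3 and 2.44 Å for N7-C2 at the transition state. For scale, the path ends with C4-C3 measuring 1.43 Å at the product end of the path and N7-C2 measuring 1.37 Å. In bond order, C4-C3 has covered 17% of the way to its product bond order at the transition state, and N7-C2 has covered 15% of the way to its product bond order. At the transition state, C4-C3 and N7-C2 are about equally far along. What remains of the triple bonds is a bond order of 2.12 for C4-N5 at the transition state and a bond order of 2.64 for C3-C2. Placing this point on the path, the transition state is early, and the path runs in one stage. As for the electrons, partner A has given up 0.03 e of charge at the transition state, and partner B has taken up 0.03 e of charge at the transition state.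

Now the climb. What follows is electronic energy at B3LYP-D3(BJ)/def2-SVP in the gas phase, with each barrier counted from the complex of the two partners, wherever nothing else is named. The calculation gives an 11.2 kcal/mol barrier in electronic energy above the complex of the two partners at B3LYP-D3(BJ)/def2-SVP in the gas phase. The step ends with a reaction energy that comes to -99.8 kcal/mol in electronic energy between the minima at the two ends of the path at B3LYP-D3(BJ)/def2-SVP in the gas phase.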